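`Fc1ccc([C:3](CCn2ccnc2)=[O:7])c2ccccc12.[MnH:4]<-1<-2(<-[P:2](CC[NH:5]2CC[P:1]1(C)C)(C)C)(<-[C-]#[O+])<-[C-]#[O+]`

The fluoronaphthalene ring of the ketone and the imidazole ring at the end of its side chain appear unchanged on both sides of this step, as does the pincer frame around manganese, with the amine nitrogen N5 and the phosphorus atoms P1 and P2 bonded to the metal throughout. The step brings together a manganese hydride complex and a fluoronaphthyl ketone: `Fc1ccc([C:3](CCn2ccnc2)=[O:7])c2ccccc12.[MnH:4]<-1<-2(<-[P:2](CC[NH:5]2CC[P:1]1(C)C)(C)C)(<-[C-]#[O+])<-[C-]#[O+]>>[Mn+:4]<-1<-2(<-[C-]#[O+])(<-[C-]#[O+])<-[P:1](C)(C)CC[NH:5]2CC[P:2]1(C)C.Fc1ccc([C@@H:3](CCn2ccnc2)[O-:7])c2ccccc12`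

The source of both geometries and energies is OrbMol v2 (a neural network potential). An arrow in the drawing is a bond whose two electrons come from the ligand. At the start Mn4 bears two carbon monoxide ligands and an amine pincer with two dimethylphosphino arms. In this complex H4 is bonded to Mn4 and H5 is bonded to N5. In the ketone, C3 bears the naphthalene ring, the imidazole side chain and the oxygen O7. On the end side of the drawing stand a cationic manganese centre and an alkoxide, with the negative charge on O7 and one defined configuration at the new stereocentre C3. By the drawing, C3-H4 forms while Mn4-H4 breaks. In kind, the step is a hydride transfer from manganese to a carbonyl carbon, which gives an ion pair.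

The drawing leaves several questions open. Do the drawn molecules begin apart? The two drawn molecules make up a single complex at the start. Does H4 leave the metal completely in the product form? At the end H4 still bridges to Mn4, though the drawing shows no bond. Does H5 travel along with H4? H5 stays on N5, and at the end it holds O7 in an ion pair, and its own move was not followed. Which spin state applies? The complex was taken as a singlet at all three points.

The geometry comes next. No bond lengths are given for the start and the end, as too few were checked. The surroundings of the moving hydrogen come first. C3-H4 comes to 1.63 Å at the saddle, and Mn4-H4 is 1.73 Å at the saddle point. At the transition state the angle Mn4-H4-C3 comes to 152°. The carbonyl unit and the amine hydrogen follow. O7-C3 is 1.25 Å at the saddle, and at the saddle point O7···H5 is 1.76 Å. At the transition state N5-H5 stands at 1.03 Å. The pincer contacts to the metal complete the picture. Mn4-N5 reads 2.14 Å at the transition state, and at the saddle point Mn4-P2 measures 2.27 Å. Mn4-P1 stands at 2.25 Å in the transition structure.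

The energies come last. OrbMol v2 approximates ωB97M-V/def2-TZVPD; a small network taught at that level on similar steps corrected its electronic energies. The electronic energies hold no zero-point energy, while a hydrogen moves in this step. Counting starts at the first minimum, in gas-phase electronic energy. The step passes over an 8.3 kcal/mol barrier. A single conformer and arrangement of the partners was followed, and a lower one is not ruled out. The end lies 2.4 kcal/mol above the start, and this product form faces a barrier that comes to 5.9 kcal/mol for the way back. The remaining steps of the cycle were not calculated.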